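The question: how high is the barrier of this step, and how far does that number depend on how it is counted?

In `COC(=O)[c:8]1c(=O)o[cH:7][cH:1][cH:3]1`, C8 carries the methyl ester group and stands next to the lactone carbonyl carbon, while C7 is bonded to the ring oxygen. In `C/[CH:2]=[CH:9]/C=O`, C9 carries the aldehyde group and C2 carries the methyl group. The step as drawn is `COC(=O)[c:8]1c(=O)o[cH:7][cH:1][cH:3]1.C/[CH:2]=[CH:9]/C=O>>COC(=O)[C@@:8]12C(=O)O[C@@H:7]([CH:1]=[CH:3]1)[C@H:2](C)[C@H:9]2C=O`. The step drawn here, read from left to right, is a Diels-Alder reaction of a 2-pyrone with an alkene. Two bonds form, C8-C9 and C7-C2. C3-C1 rises to a double bond and C9-C2 drops to a single bond.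

The forecaster reasoned that both partners were electron-poor, so that the frontier orbitals should be poorly matched in either direction. The forecaster thought that the methyl group on C2 would add a cost and would give no electronic help. Giving up the cyclic conjugation of the pyrone and pyramidalizing two ring carbons should add to the barrier. The forecaster expected a barrier clearly above that of a simple diene with an activated alkene. For the overall energy the forecaster reasoned that turning two pi bonds into two sigma bonds would be strongly favourable. The lost delocalization of the pyrone and the new bicyclic bridge should eat into that gain. The crowded substituents on adjacent stereocentres should do the same, and the forecaster concluded that the reaction would be moderately downhill.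

Now for the numbers. Barriers are counted from the separated molecules; unless something else is named they are given in electronic energy, in the gas phase, at ωB97M-V/def2-TZVP//B3LYP-D3(BJ)/def2-SVP. For this saddle point the calculation gives a barrier in electronic energy above the separated molecules at ωB97M-V/def2-TZVP//B3LYP-D3(BJ)/def2-SVP in the gas phase that comes to 17.8 kcal/mol. The blind forecast of 27.0 kcal/mol for the barrier in electronic energy above the separated molecules at ωB97M-V/def2-TZVP//B3LYP-D3(BJ)/def2-SVP in the gas phase lies 9.2 kcal/mol over the calculated value.

The first matter is the starting point of the count. A second zero gives a barrier in electronic energy above the complex of the two partners at ωB97M-V/def2-TZVP//B3LYP-D3(BJ)/def2-SVP in the gas phase that comes to 25.0 kcal/mol. For the gap between the two zeros, counted from the complex of the two partners the barrier in electronic energy at B3LYP-D3(BJ)/def2-SVP in the gas phase is 10.7 kcal/mol higher than counted from the separated molecules. Keep basis-set superposition in mind: with a double-zeta basis, partners that sit close use each other's basis functions, so the complex and the saddle point both come out a few kcal/mol too low relative to the separated molecules.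

The second matter is the level of theory. Keeping the structures of the saddle point and of the minima on both sides as B3LYP-D3(BJ)/def2-SVP gave them, the barrier in electronic energy above the separated molecules in the gas phase is 13.0 kcal/mol at B3LYP-D3(BJ)/def2-SVP, 26.2 kcal/mol at B3LYP/6-31G(d), 14.8 kcal/mol at PBE0-D3(BJ)/def2-TZVP, 18.4 kcal/mol at ωB97X-D/6-311+G(d,p) and 17.8 kcal/mol at ωB97M-V/def2-TZVP. Read as a shift, set against B3LYP-D3(BJ)/def2-SVP, B3LYP/6-31G(d)//B3LYP-D3(BJ)/def2-SVP raises the barrier, counted from the separated molecules, by 13.2 kcal/mol, both in electronic energy in the gas phase. In the same comparison, set against B3LYP-D3(BJ)/def2-SVP, PBE0-D3(BJ)/def2-TZVP//B3LYP-D3(BJ)/def2-SVP raises the barrier, counted from the separated molecules, by 1.8 kcal/mol, both in electronic energy in the gas phase. Likewise, set against B3LYP-D3(BJ)/def2-SVP, ωB97X-D/6-311+G(d,p)//B3LYP-D3(BJ)/def2-SVP raises the barrier, counted from the separated molecules, by 5.4 kcal/mol, both in electronic energy in the gas phase.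

The medium comes last. Going from the gas phase to a conductor-like polarizable continuum model of acetonitrile at B3LYP-D3(BJ)/def2-SVP, in electronic energy, raises the barrier, counted from the separated molecules, by 2.1 kcal/mol, and going from the gas phase to the SMD (solvation model based on density) continuum model of acetonitrile at B3LYP-D3(BJ)/def2-SVP, in electronic energy, raises the barrier, counted from the separated molecules, by 1.4 kcal/mol. With the second solvent, going from the gas phase to a conductor-like polarizable continuum model of toluene at B3LYP-D3(BJ)/def2-SVP, in electronic energy, raises the barrier, counted from the separated molecules, by 1.1 kcal/mol, and going from the gas phase to the SMD (solvation model based on density) continuum model of toluene at B3LYP-D3(BJ)/def2-SVP, in electronic energy, raises the barrier, counted from the separated molecules, by 1.3 kcal/mol.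

The step leads to the bridged lactone `COC(=O)[C@]12C=C[C@H](OC1=O)[C@H](C)[C@H]2C=O`. The calculation reaches a reaction energy of -28.2 kcal/mol in electronic energy between the separate, relaxed molecules of the two sides at ωB97M-V/def2-TZVP//B3LYP-D3(BJ)/def2-SVP in the gas phase. The blind forecast of -18.0 kcal/mol for the reaction energy in electronic energy between the separate, relaxed molecules of the two sides at ωB97M-V/def2-TZVP//B3LYP-D3(BJ)/def2-SVP in the gas phase lies 10.2 kcal/mol over the calculated value. The path itself ends with a reaction energy of -20.2 kcal/mol in electronic energy between the minima at the two ends of the path at ωB97M-V/def2-TZVP//B3LYP-D3(BJ)/def2-SVP in the gas phase. The geometry's own method gives a reaction energy of -10.8 kcal/mol in electronic energy between the minima at the two ends of the path at B3LYP-D3(BJ)/def2-SVP in the gas phase.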